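Notes on one saddle point, for later use: `O=[C:8]=[C:7](F)F.COC(OC)[C:2]#[CH:1]>>COC(OC)[C:2]1=[CH:1][C:8](=O)[C:7]1(F)F`.

C7-C2 forms and C8-C1 forms. In the same step C7-C8 drops to a single bond and C1-C2 goes from a triple to a double bond; as drawn, nothing breaks outright. C7 carries the two fluorines, C8 is the ketene carbon that keeps its oxygen, C2 carries the dimethoxymethyl group and C1 carries the lone hydrogen. The product has a four-membered ring with a ketone in it. As drawn, from left to right, this step is a [2+2] cycloaddition of a ketene with an alkyne to a cyclobutenone.

So what do I write down as the barrier of this step? How high is it before any thermal terms come in, where does it land once they do, and how far does it move with the level of theory or with a solvent? These are separate questions about one saddle point, and I want to keep them apart.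

Energies are given in electronic energy at ωB97M-V/def2-TZVP//B3LYP-D3(BJ)/def2-SVP in the gas phase and a barrier is counted from the separated molecules, unless something else is named. The starting number for this saddle point is a 7.3 kcal/mol barrier in electronic energy above the separated molecules at ωB97M-V/def2-TZVP//B3LYP-D3(BJ)/def2-SVP in the gas phase.

Now up the ladder of energy kinds, one rung at a time. The next rung has a 7.8 kcal/mol barrier in electronic energy with zero-point energy above the separated molecules at ωB97M-V/def2-TZVP//B3LYP-D3(BJ)/def2-SVP in the gas phase. After that the calculation has a 7.4 kcal/mol barrier in enthalpy above the separated molecules at ωB97M-V/def2-TZVP//B3LYP-D3(BJ)/def2-SVP in the gas phase. The enthalpy of activation is the difference in enthalpy between the transition state and the reactants. The rung after that carries a 19.9 kcal/mol barrier in free energy (harmonic, 1 atm) above the separated molecules at ωB97M-V/def2-TZVP//B3LYP-D3(BJ)/def2-SVP in the gas phase. For scale, on the geometry's own level, going from electronic energy to free energy (harmonic, 1 atm) at B3LYP-D3(BJ)/def2-SVP in the gas phase raises the barrier, counted from the separated molecules, by 12.6 kcal/mol. The low modes are the next choice, and that version gives a 20.9 kcal/mol barrier in free energy (low modes after Grimme, 1 atm) above the separated molecules at ωB97M-V/def2-TZVP//B3LYP-D3(BJ)/def2-SVP in the gas phase. The standard state is the remaining choice. One version gives an 18.0 kcal/mol barrier in free energy (harmonic, 1 M) above the separated molecules at ωB97M-V/def2-TZVP//B3LYP-D3(BJ)/def2-SVP in the gas phase. The other gives a 19.0 kcal/mol barrier in free energy (low modes after Grimme, 1 M) above the separated molecules at ωB97M-V/def2-TZVP//B3LYP-D3(BJ)/def2-SVP in the gas phase.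

Next, keep the structures and swap the level: the barrier in electronic energy above the separated molecules in the gas phase, always with the saddle point and the minima on both sides as optimised at B3LYP-D3(BJ)/def2-SVP, comes to 2.0 kcal/mol at B3LYP-D3(BJ)/def2-SVP, 6.1 kcal/mol at B3LYP/6-31G(d), 5.2 kcal/mol at B3LYP-D3(BJ)/def2-TZVP, 7.4 kcal/mol at ωB97X-D/6-311+G(d,p) and 7.3 kcal/mol at ωB97M-V/def2-TZVP. Now each shift against the geometry's own level. In electronic energy in the gas phase, the change from B3LYP-D3(BJ)/def2-SVP to B3LYP/6-31G(d)//B3LYP-D3(BJ)/def2-SVP raises the barrier, counted from the separated molecules, by 4.1 kcal/mol. Likewise, in electronic energy in the gas phase, the change from B3LYP-D3(BJ)/def2-SVP to B3LYP-D3(BJ)/def2-TZVP//B3LYP-D3(BJ)/def2-SVP raises the barrier, counted from the separated molecules, by 3.2 kcal/mol. And in electronic energy in the gas phase, the change from B3LYP-D3(BJ)/def2-SVP to ωB97X-D/6-311+G(d,p)//B3LYP-D3(BJ)/def2-SVP raises the barrier, counted from the separated molecules, by 5.4 kcal/mol.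

Solvent comes last, with two continuum models for each of two solvents. At B3LYP-D3(BJ)/def2-SVP, in electronic energy, a conductor-like polarizable continuum model of acetonitrile in place of the gas phase moves the barrier, counted from the separated molecules, by 0.9 kcal/mol: the two values count as about the same. Next, at B3LYP-D3(BJ)/def2-SVP, in electronic energy, the SMD (solvation model based on density) continuum model of acetonitrile in place of the gas phase lowers the barrier, counted from the separated molecules, by 1.9 kcal/mol. For the other solvent, at B3LYP-D3(BJ)/def2-SVP, in electronic energy, a conductor-like polarizable continuum model of toluene in place of the gas phase moves the barrier, counted from the separated molecules, by 0.5 kcal/mol: the two values count as about the same. Finally, at B3LYP-D3(BJ)/def2-SVP, in electronic energy, the SMD (solvation model based on density) continuum model of toluene in place of the gas phase lowers the barrier, counted from the separated molecules, by 1.2 kcal/mol.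

Now where the step leads. The step has a reaction energy that comes to -69.1 kcal/mol in electronic energy between the minima at the two ends of the path at ωB97M-V/def2-TZVP//B3LYP-D3(BJ)/def2-SVP in the gas phase. The geometry's own level gives a reaction energy that comes to -67.9 kcal/mol in electronic energy between the minima at the two ends of the path at B3LYP-D3(BJ)/def2-SVP in the gas phase.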